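Trust the drawing first, and nothing else yet: `[CH:2]#[CH:4].Cl[B:6](c1ccccc1)[Cl:5]>>Cl[B:6](c1ccccc1)/[CH:2]=[CH:4]\[Cl:5]`. On the left, B6 carries a phenyl ring and two chlorine atoms, one of them Cl5. C2 and C4 are joined by a triple bond, and each carries a single hydrogen and no other group. On the right, B6 keeps its phenyl ring and its second chlorine, while C2 is bonded to B6 and C4 to Cl5. Two bonds form, C2-B6 and C4-Cl5, and one breaks, B6-Cl5. C2-C4 is drawn triple on the left and double on the right.

The step drawn here, read from left to right, is a haloboration of an alkyne, boron and the halogen adding to one side over four centres.

The forecaster reasoned that the empty p orbital of B6 would draw the pi electrons of the alkyne toward it. The forecaster expected C2-B6 to begin forming on that account. C4 should then take on cationic character. Only then should Cl5 swing across to C4. The forecaster concluded that C4-Cl5 would change after C2-B6. The forecaster pictured a single transition state on a path of two stages, attack by boron and then delivery of chloride. The forecaster thought the strong boron-chlorine bond and the bare alkyne would both push the barrier up. The transition state should sit near the middle of the path.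

Barriers are counted from the complex of the two partners; unless something else is named they are given in electronic energy, in the gas phase, at B3LYP-D3(BJ)/def2-SVP. Bond orders are Wiberg bond orders in the IAO basis.

Where on the path does the transition state lie? The transition state comes at 34% of the stretch of the path in which the bonds change. The three drawn bonds C2-B6, C4-Cl5 and B6-Cl5 need checking here: at 34% of the stretch of the path in which the bonds change the electronic energy at B3LYP-D3(BJ)/def2-SVP in the gas phase is 23.4 kcal/mol above the complex of the two partners, with C2-B6 at 1.72 Å (bond order 0.63), C4-Cl5 at 2.42 Å (0.27), B6-Cl5 at 1.97 Å (0.78). Judged by the bonds themselves, what kind of saddle point is this? The blind forecast that the transition state would be central holds: judged by how far the bond changes have come at the transition state, 41% on average (under 40% early, over 60% late), the transition state is central; the per cent of the stretch says where it lies on the way, which is another measure.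

How high is the climb to it? The climb comes out as a 25.6 kcal/mol barrier in electronic energy above the complex of the two partners at ωB97M-V/def2-TZVP//B3LYP-D3(BJ)/def2-SVP in the gas phase. Beside it stands a 23.4 kcal/mol barrier in electronic energy above the complex of the two partners at B3LYP-D3(BJ)/def2-SVP in the gas phase. The blind forecast of 25.0 kcal/mol for the barrier in electronic energy above the complex of the two partners at B3LYP-D3(BJ)/def2-SVP in the gas phase came out 1.6 kcal/mol too high, which counts as a hit.

Which of the two new bonds moves first, C2-B6 or C4-Cl5? The blind forecast that C2-B6 would change before C4-Cl5 along the path holds: along the path C2-B6 changes before C4-Cl5. And what of the bond that breaks, does B6-Cl5 also wait for C2-B6? Along the path C2-B6 changes before B6-Cl5. Does the chlorine then leave B6 on its own, or does it arrive at C4 in the same motion? Along the path C4-Cl5 and B6-Cl5 change together. Do these changes really split the path into two parts?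

The blind forecast that the path would run in two stages does not hold: the path has a single stage.

Next, C4-Cl5 and B6-Cl5 once more, with C2-B6 beside them: at 75% of the stretch of the path in which the bonds change the electronic energy at B3LYP-D3(BJ)/def2-SVP in the gas phase is 1.0 kcal/mol below the complex of the two partners, with C2-B6 at 1.57 Å (bond order 0.94), C4-Cl5 at 1.79 Å (0.97), B6-Cl5 at 2.46 Å (0.21). At 75% of that stretch the path is not yet at its end: the energy there lies 14.9 kcal/mol above the minimum at the product end of the path. The calculation gives a reaction energy in electronic energy between the minima at the two ends of the path at B3LYP-D3(BJ)/def2-SVP in the gas phase that comes to -15.9 kcal/mol.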